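In `C[S@:8](=O)[O:5][CH2:9][C:4](C1OCCO1)=[CH2:3]>>C[S@@:8](=O)([CH2:3][C:4](C1OCCO1)=[CH2:9])=[O:5]`, the sulfur atom S8 of the reactant carries a methyl group, a doubly bonded oxygen and the singly bonded O5, and O5 is joined to the methylene carbon C9. C9 stands on C4, which also bears a dioxolane ring through the ring carbon between its two oxygens, and C4 is double-bonded to the terminal methylene carbon C3. The step drawn here, read from left to right, is a [2,3] rearrangement of an allyl sulfinate to an allyl sulfone. The bond C3-S8 forms and the bond C9-O5 breaks. In the carbon chain, C3-C4 drops to a single bond and C4-C9 rises to a double bond. O5-S8 rises to a double bond. At the saddle point the reacting atoms form a ring of five atoms. In the product `[CH2:9]=[C:4]([CH2:3][S:8](C)(=O)=[O:5])C1OCCO1`, S8 bears the methyl group, two doubly bonded oxygens and the methylene carbon C3, and C9 is now the terminal alkene carbon. Barriers from the reactant at its lowest located minimum, in electronic energy, in the gas phase, on geometries optimised at B3LYP-D3(BJ)/def2-SVP. The barrier of this step: 34.4 kcal/mol at B3LYP-D3(BJ)/def2-SVP; 28.1 kcal/mol at B3LYP-D3(BJ)/def2-TZVP; the move, -6.3 kcal/mol. The 38 steps of its class computed alike show -7.2 kcal/mol in the median for that change, eight of ten between -7.8 kcal/mol and -6.3 kcal/mol: this step lies at the upper edge of that span. For a next step of this class computed alike, add the class's median to its barrier at B3LYP-D3(BJ)/def2-SVP and allow 0.9 kcal/mol either way for the barrier at B3LYP-D3(BJ)/def2-TZVP: in the class itself that held for eight of ten or more of the steps. Taken as it is, this step's barrier at B3LYP-D3(BJ)/def2-SVP misses the one at B3LYP-D3(BJ)/def2-TZVP by 6.3 kcal/mol; the class's median added gives a sum of 27.2 kcal/mol, 0.9 kcal/mol away: within the allowance. None of the 38 steps counted is this step.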